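`[CH2:4]=[N+:7]=[N-:5].CC(C)(C)/[CH:6]=[CH:1]/[N+](=O)[O-]>>CC(C)(C)[C@@H:6]1[N:5]=[N:7][CH2:4][C@H:1]1[N+](=O)[O-]`

`[CH2:4]=[N+:7]=[N-:5].O=[N+]([O-])/[CH:1]=[CH:6]/C1CC1>>O=[N+]([O-])[C@H:1]1[CH2:4][N:7]=[N:5][C@@H:6]1C1CC1`

The two reactions drawn here belong to one class: read from left to right, each is a 1,3-dipolar cycloaddition of a diazo compound to an alkene.

The single change between the two structures is the group on C6: the tert-butyl member carries a tert-butyl group there, and the cyclopropyl member carries a cyclopropyl group. In both members one partner is diazomethane, with the methylene carbon C4, the middle nitrogen N7 bearing the formal positive charge and the terminal nitrogen N5 bearing the formal negative charge. The other partner in each is a nitroalkene: C1 and C6 share the double bond, C1 carries the nitro group and a hydrogen, and C6 carries a hydrogen beside the varied group. Two bonds form in each reaction, C4-C1 and N5-C6, and these join the two ends of the diazo unit to the two alkene carbons. The drawing has no bond that breaks outright; C4-N7 drops to a single bond, and C1-C6 drops to a single bond. The changed group is attached directly to C6, an atom that gains a bond in the reaction, and C6 is the neighbour of C1, which bears the nitro group. Each product is a five-membered ring of C1, C4, N7, N5 and C6, three carbons and two nitrogens, with a double bond between N5 and N7. In the ring the nitro group remains on C1 and the varied group on C6.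

The barriers are told in electronic energy, in the gas phase; a barrier means, for both members, the height above the separated molecules; two barriers that lie 1.0 kcal/mol or less apart count as too close to call; the geometries come from B3LYP-D3(BJ)/def2-SVP for both levels.

At B3LYP/def2-SVP one finds a barrier of 17.6 kcal/mol for the tert-butyl member and of 17.7 kcal/mol for the cyclopropyl member; at 0.1 kcal/mol apart the two are too close to call.

For the tert-butyl member the barrier at B3LYP-D3(BJ)/def2-SVP is 9.5 kcal/mol, for the cyclopropyl member it is 10.7 kcal/mol; the gap is 1.2 kcal/mol, and the lower barrier is the tert-butyl member's.

Between B3LYP/def2-SVP and B3LYP-D3(BJ)/def2-SVP the two barriers move by -8.1 kcal/mol (the tert-butyl member) and -7.0 kcal/mol (the cyclopropyl member); the gap between the two, counted as the cyclopropyl member's barrier less the tert-butyl member's, changes from +0.1 kcal/mol to +1.2 kcal/mol, by 1.1 kcal/mol.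

Taking the counted pairs of the class together, 122 pairs of 139 reactions, 7.0 kcal/mol is the median size of a barrier's move and 0.5 kcal/mol that of a gap's; eight of ten gaps move by 1.1 kcal/mol or less; 102 of the pairs have a gap that is called at B3LYP/def2-SVP: at B3LYP-D3(BJ)/def2-SVP the order is kept in 97 of these, turned round in none and too close to call in 5; this pair is among those counted.

For a further pair of this class, the estimate of the gap at B3LYP-D3(BJ)/def2-SVP is the gap at B3LYP/def2-SVP, to within 1.1 kcal/mol in eight cases of ten; the barriers themselves move at least twice as far: 7.0 kcal/mol in the median against 0.5 kcal/mol; these numbers are on the change of level alone, not on how true either level is.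

This pair's own move of the gap, 1.1 kcal/mol, lies within the 1.1 kcal/mol of eight in ten; too close to call at B3LYP/def2-SVP, the pair's order is called at B3LYP-D3(BJ)/def2-SVP: the tert-butyl member has the lower barrier.

How often such an estimate holds was counted on some computed cases of the class; for further cases it may hold less often.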